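A: On seeing `C=[C:2]1[NH:4][N:8]=[C:6](C)[CH:9]1C`, the forecaster thought of a five-membered ring that would split in a single motion into two fragments. The drawn products are `C=C=CC` and `C[C-]=[N+]=N`.

B: Which bonds go, as drawn?

A: C9-C6 breaks and N4-C2 breaks. C9-C2 rises to a double bond, and so does N4-N8. The exocyclic methylene group stays on C2, so C2 ends up with two double bonds. The hydrogen stays on N4, and C6 keeps its methyl group and carries the formal negative charge.

B: What did the forecaster make of those fragments?

A: The forecaster judged both fragments to be costly. It reasoned that a dipole with its hydrogen on the terminal nitrogen should be poorly stabilised, and that the cumulated diene should also be high in energy. The forecaster concluded that the splitting would run strongly uphill, and that the barrier would have to lie above the reaction energy.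

B: And the place of the saddle point?

A: The forecaster inferred that so uphill a fragmentation should have a transition state close to the products, with both ring bonds expected to be long already. The forecaster argued that C9-C6 would be the weaker of the two bonds and would be somewhat more stretched than N4-C2.

B: Then the geometry. Where do the two bonds start?

A: The calculation gives C9-C6 measuring 1.52 Å at the reactant end of the path and N4-C2 measuring 1.39 Å. At the saddle point it gives lengths of 2.40 Å for C9-C6 and 2.35 Å for N4-C2 at the transition state.

B: How much bonding remains there?

A: A convention is needed here: by bond order is meant the Wiberg bond order in the IAO basis, by charge the IAO charge, at B3LYP-D3(BJ)/def2-SVP. The calculation gives this: the bond order of C9-C6 at the transition state, 0.22, and that of N4-C2, 0.22, are about the same. On the degree of change, the two breaking bonds have made 79% of their change in bond order on average at the transition state. The calculation also gives a synchronicity of 0.98 at the transition state, and the path runs in one stage.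

B: What happens to the bonds that tighten?

A: The calculation gives C9-C2 with a bond order of 1.67 at the transition state and C6-N8 with a bond order of 2.13.

B: Now the energies. How are they counted?

A: Throughout, energies are given in electronic energy at ωB97M-V/def2-TZVP//B3LYP-D3(BJ)/def2-SVP in the gas phase, unless something else is named, and a barrier is counted from the minimum at the reactant end of the path. The calculation gives a reaction energy of 79.9 kcal/mol in electronic energy between the minima at the two ends of the path at ωB97M-V/def2-TZVP//B3LYP-D3(BJ)/def2-SVP in the gas phase.

B: How high is the climb?

A: The calculation gives a 94.4 kcal/mol barrier in electronic energy above the minimum at the reactant end of the path at ωB97M-V/def2-TZVP//B3LYP-D3(BJ)/def2-SVP in the gas phase.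

B: Take the items one at a time. The position of the saddle point?

A: On the position: the blind forecast that the transition state would be late holds: the saddle point is late.

B: The carbon-carbon distance?

A: On C9-C6: the blind forecast of 2.35 Å for C9-C6 at the transition state came out 0.05 Å too short, which counts as a hit.

B: The nitrogen-carbon distance?

A: On N4-C2: the forecast of 2.15 Å for N4-C2 came out 0.20 Å too short.

B: And the barrier?

A: On the barrier: the blind forecast of 50.0 kcal/mol for the barrier in electronic energy above the minimum at the reactant end of the path at ωB97M-V/def2-TZVP//B3LYP-D3(BJ)/def2-SVP in the gas phase came out 44.4 kcal/mol too low.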